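`CS[C:1](=[S:9])[O:7][c:3]1ccccc1-c1ccc(Br)cc1>>CS[C:1]([S:9][c:3]1ccccc1-c1ccc(Br)cc1)=[O:7]`

`CS[C:1](=[S:9])[O:7][c:3]1ccccc1OC(C)=O>>CS[C:1]([S:9][c:3]1ccccc1OC(C)=O)=[O:7]`

One class holds both reactions shown: taken from left to right as drawn, either one is a 1,3 shift of an aryl group from oxygen to sulfur in O-aryl thiono compounds.

The single change between the two structures is the group on the ring carbon next to C3: a 4-bromophenyl group in the 4-bromophenyl member, an acetoxy group in the acetoxy member. On the left-hand side of each reaction, C1 carries a methylthio group, is double-bonded to the sulfur atom S9 and single-bonded to the oxygen atom O7, and O7 links C1 to the ring carbon C3. On the right-hand side, C1 is double-bonded to O7 and single-bonded to S9, and S9 links C1 to C3. In both reactions the right-hand side has the new bond C3-S9, and the bond C3-O7 is gone. O7-C1 rises to a double bond, and C1-S9 drops to a single bond. In the 4-bromophenyl member, a carbon-carbon bond joins the changed group to the ring, and the bromine atom stands para to that link on the group's own ring. In the acetoxy member, the group is joined to the ring through its single-bonded oxygen atom, which bears the acetyl carbonyl. On both sides of both reactions, the group stands next to C3. Its ring carbon lies two bonds from O7 on the left-hand side and two bonds from S9 on the right-hand side.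

A reaction energy is, for both members, the difference between the reactant and the product, each at its lowest located minimum, left-hand side subtracted from right-hand side; the same structures, those optimised at B3LYP-D3(BJ)/def2-SVP, are used at both levels; what is compared throughout is the electronic reaction energy in the gas phase; a difference of 1.0 kcal/mol or less is too close to call; above that, the lower reaction energy is the more negative or less positive one.

For the reaction energy at M06-2X/def2-TZVP the calculation returns -12.4 kcal/mol for the 4-bromophenyl member and -13.6 kcal/mol for the acetoxy member: a difference of 1.2 kcal/mol, and the acetoxy member lies lower.

The 4-bromophenyl member has a reaction energy of -13.8 kcal/mol at ωB97M-V/def2-TZVP, the acetoxy member one of -14.7 kcal/mol, 0.9 kcal/mol from each other: no lower member is named.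

The difference, the acetoxy member's reaction energy less the 4-bromophenyl member's, is itself a reaction energy: that of a formal exchange, the acetoxy member's reaction run forwards and the 4-bromophenyl member's run backwards.

Between M06-2X/def2-TZVP and ωB97M-V/def2-TZVP the shifts in reaction energy are -1.4 kcal/mol for the 4-bromophenyl member, -1.1 kcal/mol for the acetoxy member; with its sign, the difference is -1.2 kcal/mol before and -0.9 kcal/mol after the change, 0.3 kcal/mol apart.

The count for this class covers 160 pairs built from 145 reactions: this change of level shifts a reaction energy by 1.3 kcal/mol and the difference within a pair by 0.1 kcal/mol, median sizes; in eight pairs out of ten the difference changes by at most 0.2 kcal/mol; a lower member can be named at M06-2X/def2-TZVP in 52 pairs: at ωB97M-V/def2-TZVP the same member is lower in 50, the other in none, and the call is too close in 2; this pair was itself counted for the class.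

For one more pair from the class, take the difference as it stands at M06-2X/def2-TZVP and use that value at ωB97M-V/def2-TZVP: eight pairs out of ten stay within 0.2 kcal/mol; the ranking is kept in 50 of 52 ranked pairs; a difference changes by 0.1 kcal/mol in the median, a reaction energy on its own shifts by 1.3 kcal/mol: at least twice as much; the counts compare one setting with the other and give no verdict on either level.

This pair: a change of 0.3 kcal/mol in the difference, outside the 0.2 kcal/mol that covers eight pairs in ten; and a ranking is possible at M06-2X/def2-TZVP (the acetoxy member lower) but not at ωB97M-V/def2-TZVP.

How often such an estimate holds was counted on some computed cases of the class; for further cases it may hold less often.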